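`CO[C:2](=[CH2:6])[CH2:3][O:9][C:8](C(F)(F)F)=[NH:4]`

Look for N4-C6 and O9-C3 in the drawing: `CO[C:2](=[CH2:6])[CH2:3][O:9][C:8](C(F)(F)F)=[NH:4]>>CO[C:2]([CH2:6][NH:4][C:8](C(F)(F)F)=[O:9])=[CH2:3]`. The step drawn here, read from left to right, is a [3,3]-sigmatropic rearrangement of an allylic imidate to an amide (the Overman type). N4-C6 is the bond to make, and O9-C3 is the bond to break. The reactant is the imidate `[CH2:6]=[C:2]([CH2:3][O:9][C:8](=[NH:4])C(F)(F)F)OC`. Its carbon C8 carries the trifluoromethyl group, a double bond to N4, which bears one hydrogen, and a single bond to O9. O9 links C8 to the methylene carbon C3. C3 is joined to C2, which bears a methoxy group and a double bond to the methylene end C6. The product is the amide `[CH2:3]=[C:2]([CH2:6][NH:4][C:8](=[O:9])C(F)(F)F)OC`, in which N4, bearing one hydrogen, links C8 to C6. C8-O9 rises to a double bond, and N4-C8 drops to a single bond. C3-C2 rises to a double bond, and C2-C6 drops to a single bond. At the saddle point of the calculation, the six atoms C2, C3, O9, C8, N4 and C6 form a ring in a chair shape. Each barrier stands above the reactant at its lowest located minimum; the structures are the gas-phase ones throughout, and a solvent model is laid on them in single-point calculations; barriers are told in electronic energy, at B3LYP-D3(BJ)/def2-SVP. For this step a barrier of 36.2 kcal/mol in the gas phase stands beside one of 33.3 kcal/mol in a conductor-like polarizable continuum model of acetonitrile, a shift of -2.9 kcal/mol with the change of medium. Taking the 395 counted steps of the class together, the barrier shifts by a median of -1.9 kcal/mol, in eight of ten steps by -3.3 kcal/mol to -0.4 kcal/mol; this step, itself counted, lies within that span. Turning to a further step of this class, the estimate of the barrier in the conductor-like model of acetonitrile is the value in the gas phase less 1.9 kcal/mol, in most cases within 1.5 kcal/mol, the farthest that the span runs from its median; the margin tells how well the one medium's barrier can stand in for the other's, nothing on the continuum model's accuracy; more than half of the median shift is margin here (1.5 kcal/mol of 1.9 kcal/mol): the direction carries to a further step, the size much less so. Taking this step as the case, 36.2 kcal/mol less 1.9 kcal/mol is 34.3 kcal/mol; the barrier computed in the conductor-like model of acetonitrile is 33.3 kcal/mol; the gap, 1.0 kcal/mol, lies inside the margin; without the 1.9 kcal/mol of the rule the gap is 2.9 kcal/mol.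

How often such an estimate holds was counted on some computed cases of the class; for further cases it may hold less often.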